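Two bonds have to be made in `[CH2:7]=[N+:3]=[N-:1].CS(=O)(=O)[C:4](C)=[CH2:9]>>CS(=O)(=O)[C@:4]1(C)[N:1]=[N:3][CH2:7][CH2:9]1`, C7-C9 and N1-C4, while C7-N3 drops to a single bond and C9-C4 drops to a single bond. As drawn, from left to right, this step is a 1,3-dipolar cycloaddition of a diazo compound to an alkene. The diazo compound `[CH2:7]=[N+:3]=[N-:1]` is diazomethane, a chain of three atoms: C7 is a methylene end carrying two hydrogens, N3 stands in the middle with a formal positive charge, and N1 is the terminal nitrogen with a formal negative charge. The alkene `[CH2:9]=[C:4](C)S(C)(=O)=O` has its carbon-carbon double bond between C4 and C9. C9 is a methylene end with two hydrogens. C4 carries two substituents, a methyl group and a methanesulfonyl group attached through sulfur, and that sulfur bears two oxygens and a methyl group of its own. The ends pair up as drawn: the methylene carbon C7 of the diazo compound joins the methylene carbon C9 of the alkene, and the terminal nitrogen N1 joins the substituted carbon C4. The link between N1 and N3 is drawn double on both sides of the arrow, and the formal charges on these two atoms are gone from the product. That product, `C[C@:4]1(S(C)(=O)=O)[CH2:9][CH2:7][N:3]=[N:1]1`, is a five-membered ring of three carbons and two nitrogens, closed by the two new bonds. C4 now bears the methyl group, the methanesulfonyl group, N1 and C9, and it is drawn as a stereocentre of one configuration. C7 and C9 are now ring methylene carbons, each with its two hydrogens. Both barriers are electronic energies in the gas phase, counted from the separated molecules, on geometries from B3LYP-D3(BJ)/def2-SVP. This step's barrier reads 12.7 kcal/mol at M06-2X/def2-TZVP and 11.8 kcal/mol at ωB97M-V/def2-TZVP, a move by -0.9 kcal/mol. In its class, 633 steps computed alike, the same change comes to -1.5 kcal/mol in the median and to between -2.0 kcal/mol and -0.9 kcal/mol in eight of ten: this step lies at the upper edge of that span. In eight of ten or more of these steps the class's median, added to the barrier at M06-2X/def2-TZVP, gave the barrier at ωB97M-V/def2-TZVP to within 0.6 kcal/mol: on a next step of the class computed alike allow for that much. On this step itself 12.7 kcal/mol with the median added gives 11.2 kcal/mol, 0.6 kcal/mol from the 11.8 kcal/mol at ωB97M-V/def2-TZVP: within that allowance.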